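`COC(=O)[C:5](C#N)=[N+:1]=[N-:2].C1CC1[C:8]#[CH:6]`

Two bonds have to be made, C5-C8 and N2-C6, and the labels for them stand in `COC(=O)[C:5](C#N)=[N+:1]=[N-:2].C1CC1[C:8]#[CH:6]>>COC(=O)[C@:5]1(C#N)[N:1]=[N:2][CH:6]=[C:8]1C1CC1`. The step drawn here, read from left to right, is a 1,3-dipolar cycloaddition of a diazo compound to an alkyne. The partner on the left is built on C5. That carbon carries a methyl ester group and a cyano group, and it has a double bond to N1, which is joined in turn to the end nitrogen N2. As drawn, N1 carries a formal plus charge and N2 a formal minus charge. The partner on the right is cyclopropylacetylene. C8 and C6 are joined by a triple bond, C8 carries the cyclopropyl group, and C6 is the open end of the alkyne, with one hydrogen on it. The three-membered ring of that group is drawn the same on both sides of the arrow.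

The labels fix how the two molecules pair up. C5, the carbon of the diazo compound, bonds to C8, the alkyne carbon with the cyclopropyl group. N2, the end nitrogen, bonds to C6, the alkyne carbon with the hydrogen. No bond has to be broken outright, and every atom of both molecules stays in the product. C5-N1 drops to a single bond. C8-C6 goes from a triple bond to a double bond as drawn.

What is new in the product is a five-membered ring of C5, N1, N2, C6 and C8, with no formal charges left on the nitrogens. C5 is now a saturated carbon with four different neighbours, the ester group, the cyano group, N1 and C8, and it is drawn with one fixed configuration. Both barriers count from the separated molecules, at B3LYP-D3(BJ)/def2-SVP in the gas phase, with geometries and harmonic frequencies of that level; in this class two molecules meet at the saddle point. Zero-point energy is what a molecule's vibrations keep at absolute zero; a barrier takes in its change from starting point to saddle point. The barrier goes from 15.0 kcal/mol in electronic energy to 15.7 kcal/mol with zero-point energy: by +0.7 kcal/mol. Over 227 counted reactions of the class: a median of +0.8 kcal/mol, +0.5 kcal/mol to +1.2 kcal/mol for four in five. Among these reactions a correction of +0.8 kcal/mol brought the electronic barrier to the one with zero-point energy, within a margin of 0.4 kcal/mol, in at least four cases in five. This reaction's own sum, 15.8 kcal/mol, misses the computed 15.7 kcal/mol by 0.1 kcal/mol: inside the margin.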